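`[F:9][C:3][F:4].CC(C)(c1cccc(F)c1)[C:7]#[CH:1]>>CC(C)(c1cccc(F)c1)[C:7]1=[CH:1][C:3]1([F:9])[F:4]`

`[F:9][C:3][F:4].COc1ccccc1C(C)(C)[C:7]#[CH:1]>>COc1ccccc1C(C)(C)[C:7]1=[CH:1][C:3]1([F:9])[F:4]`

Taken from left to right as drawn, the one reaction is an addition of a singlet carbene to an alkyne (a cyclopropene forms) and so is the other.

The single change between the two structures is the aryl ring: a 3-fluorophenyl ring in the 3-fluorophenyl member, a 2-methoxyphenyl ring in the 2-methoxyphenyl member. On the left-hand side of each reaction stand two separate molecules. One is the carbene, in which C3 is bonded to F9 and F4 and to no other atom. The other is a terminal alkyne, with C1 carrying the hydrogen and C7 carrying a quaternary carbon that bears two methyl groups and the aryl ring. On the right-hand side stands a single molecule, a cyclopropene with its three-membered ring. The atoms of that ring are C1, C7 and C3. Two bonds stand on the right-hand side that are absent from the left-hand side: C3-C1 forms, and C3-C7 forms. C1-C7 is drawn triple on the left-hand side and double on the right-hand side, and no connection between two atoms is gone. On both sides the changed ring stands on the quaternary carbon, so one carbon lies between the ring and C7. In the 3-fluorophenyl member the ring fluorine sits two ring bonds from the carbon of attachment; in the 2-methoxyphenyl member the methoxy group sits one ring bond from it.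

A reaction energy is, for both members, the difference between the separate, relaxed molecules of the two sides, left-hand side subtracted from right-hand side; structures are not part of the comparison: reactants and products are the gas-phase ones in both media; lower means more negative or less positive, and a lower member is named only where the two differ by more than 1.0 kcal/mol; neither the kind of energy nor the level changes: each number is an electronic reaction energy at B3LYP-D3(BJ)/def2-SVP.

The 3-fluorophenyl member has a reaction energy of -57.8 kcal/mol in the gas phase, the 2-methoxyphenyl member one of -60.1 kcal/mol, so that the 2-methoxyphenyl member lies 2.3 kcal/mol lower.

In a conductor-like polarizable continuum model of toluene the reaction energy of the 3-fluorophenyl member is -57.8 kcal/mol and that of the 2-methoxyphenyl member -59.9 kcal/mol: the 2-methoxyphenyl member is lower in reaction energy by 2.1 kcal/mol.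

The 2-methoxyphenyl member's reaction energy less the 3-fluorophenyl member's equals the energy of an exchange on paper, in which the 2-methoxyphenyl member's reaction runs forwards and the 3-fluorophenyl member's backwards.

The 3-fluorophenyl member's reaction energy shifts by 0.0 kcal/mol between the gas phase and the conductor-like model of toluene; the 2-methoxyphenyl member's shifts by +0.2 kcal/mol; that takes the difference from -2.3 kcal/mol to -2.1 kcal/mol: a change of 0.2 kcal/mol.

In this class, where 177 pairs of 135 reactions are counted, the median shift of a reaction energy is 0.3 kcal/mol in size, the median change of a difference 0.2 kcal/mol; eight in ten differences change by 0.4 kcal/mol or less; of 79 pairs with a lower member in the gas phase, that member is still the lower in the conductor-like model of toluene in 72, the other one in none, and the call is too close in 7; this pair was itself counted.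

For one more pair from the class, the difference in the gas phase is kept as the estimate in the conductor-like model of toluene, with 0.4 kcal/mol either way covering eight cases out of ten; the ranking is kept in 72 of 79 ranked pairs; for a single reaction energy the median shift is 0.3 kcal/mol, above the difference's 0.2 kcal/mol yet under two times that; what is measured is the change of medium, not the error of the continuum model.

For this pair the rule is off by 0.2 kcal/mol, a miss within the 0.4 kcal/mol that covers eight pairs in ten; the ranking is the same both times: the 2-methoxyphenyl member lies lower in the gas phase and in the conductor-like model of toluene.

How often such an estimate holds was counted on some computed cases of the class; for further cases it may hold less often.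

With the geometries unchanged, a better level, ωB97M-V/def2-TZVP, gives gas-phase reaction energies of -51.0 kcal/mol for the 3-fluorophenyl member and -52.7 kcal/mol for the 2-methoxyphenyl member.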